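`N#C[C:8]1=[C:5](c2ccc(F)cc2)[O:10][C:6](=[O:1])[C:4]1=[O:7]`

At the reactant end of the path the ring stands whole. C8, C5, O10, C6 and C4 make up a five-membered ring, with a double bond between C8 and C5. O10 is the ring oxygen, bonded to both C5 and C6, and C4 is bonded to C8 and C6. The cyano group is attached to C8 and the fluorophenyl group to C5. C6 carries the carbonyl oxygen O1, and C4 carries the carbonyl oxygen O7: two carbonyl carbons stand side by side in the ring. The step as drawn is `N#C[C:8]1=[C:5](c2ccc(F)cc2)[O:10][C:6](=[O:1])[C:4]1=[O:7]>>N#C[C:8]([C:5](c1ccc(F)cc1)=[O:10])=[C:4]=[O:7].[C-:6]#[O+:1]`.

The step drawn here, read from left to right, is a loss of carbon monoxide from a furan-2,3-dione to an alpha-oxoketene.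

Read off the drawing, two bonds break: O10-C6 and C6-C4. Both of them tie C6 into the ring, and C6 leaves with O1 as carbon monoxide, `[C-]#[O+]`. The remaining atoms form the open chain `N#C[C:8](=[C:4]=[O:7])[C:5](=[O:10])c1ccc(F)cc1`. In that chain O10-C5 rises to a double bond, C4-C8 rises to a double bond and C8-C5 drops to a single bond; in the carbon monoxide C6-O1 rises to a triple bond. C4 ends up between C8 and O7 as the central carbon of the ketene.

The setting, unless another is named: electronic energy, B3LYP-D3(BJ)/def2-SVP, the gas phase, with a barrier measured from the minimum at the reactant end of the path. The bond orders are of Wiberg's kind, in the IAO basis. How long are O10-C6 and C6-C4 at a point near the start of the stretch in which the bonds change, and what is the energy there? 3% of the way along the stretch of the path in which the bonds change, the electronic energy at B3LYP-D3(BJ)/def2-SVP in the gas phase lies 8.1 kcal/mol above the minimum at the reactant end of the path; O10-C6 measures 1.50 Å (bond order 0.83), C6-C4 measures 1.60 Å (0.85).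

Do O10-C6 and C6-C4 change together or one after the other? Along the path O10-C6 changes before C6-C4. O10-C6 has made half of its change by 25% of the stretch of the path in which the bonds change, and C6-C4 has made half of its change by 44% of that stretch. The path runs in one stage.

Where does the transition state lie? The transition state comes at 58% of the stretch of the path in which the bonds change. The calculation finds a barrier of 32.7 kcal/mol in electronic energy above the minimum at the reactant end of the path at B3LYP-D3(BJ)/def2-SVP in the gas phase. Beside it stands a barrier of 29.3 kcal/mol in electronic energy above the minimum at the reactant end of the path at ωB97M-V/def2-TZVP//B3LYP-D3(BJ)/def2-SVP in the gas phase.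

How far have O10-C6 and C6-C4 changed in bond order at the transition state? At the transition state the two breaking bonds stand, on average, at 76% of their change in bond order; under 40% counts as early and over 60% as late, so it is late; the per cent of the stretch measures something else, the place on the way.

Past the saddle point, the atom to look at is C6, with its bonds to O10 and C4: 75% of the way along the stretch of the path in which the bonds change, the electronic energy at B3LYP-D3(BJ)/def2-SVP in the gas phase lies 32.0 kcal/mol above the minimum at the reactant end of the path; O10-C6 measures 2.32 Å (bond order 0.11), C6-C4 measures 2.41 Å (0.14). The path goes on beyond the point at 75% of that stretch: the energy there is still 8.3 kcal/mol above the minimum at the product end of the path. The step has a 23.7 kcal/mol reaction energy in electronic energy between the minima at the two ends of the path at B3LYP-D3(BJ)/def2-SVP in the gas phase. With the geometries unchanged, a better level, ωB97M-V/def2-TZVP, gives this step a reaction energy of +15.1 kcal/mol.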